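The bonds to make and break are read from the drawing `C/[N+:7]([CH2-:8])=[CH:6]\C#N.CS[C:3]#[CH:1]>>CS[C:3]1=[CH:1][CH2:8][N:7](C)[C@H:6]1C#N`: C6-C3 and C8-C1 form, and neither side loses a bond outright.

As drawn, from left to right, this step is a 1,3-dipolar cycloaddition of an azomethine ylide to an alkyne.

On the left stand two molecules. The ylide `[CH2-:8]/[N+:7](C)=[CH:6]/C#N` has a formal positive charge on N7, which bears a methyl group, and a formal negative charge on C8, a methylene end. C6, at the other end of the ylide, is drawn with a double bond to N7 and carries one hydrogen and the cyano group. The alkyne `[CH:1]#[C:3]SC` is terminal: C3 carries the methylthio group through its sulfur, and C1 carries one hydrogen.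

On the right stands one molecule, `CS[C:3]1=[CH:1][CH2:8][N:7](C)[C@H:6]1C#N`, a neutral five-membered ring with one nitrogen. C3-C1 drops to a double bond and stands inside the ring. The carbon-nitrogen double bond at C6 is drawn as a single bond on this side, and both formal charges are gone. C6 is drawn as a stereocentre on the product side, the one such centre in the molecule.

In this class two molecules become one; energies, geometries and harmonic frequencies alike come from B3LYP-D3(BJ)/def2-SVP, gas phase; the two reaction energies told here are taken between the separate, relaxed molecules of the two sides, as the product side's energy less the reactant side's. In electronic energy the reaction energy is -75.0 kcal/mol, with zero-point energy -70.2 kcal/mol: this step's correction comes to +4.8 kcal/mol. The correction is a change in zero-point energy, the energy that every vibration keeps even at absolute zero: one molecule made from two has more vibrations than the two had together. For the 22,029 computed steps of whatever class in which two molecules become one, the largest with 28 non-hydrogen atoms, the corrections centre on a median of +4.5 kcal/mol, with four in five between +3.4 kcal/mol and +5.6 kcal/mol; so a step of no known class is estimated by its electronic reaction energy plus 4.5 kcal/mol, with 1.1 kcal/mol as the margin. That count is mostly of cycloadditions, though, and a whole class of any kind can lie outside its margin. The 482 steps counted for this class have their median correction at +4.8 kcal/mol, and four in five of the corrections lie between +4.2 kcal/mol and +5.8 kcal/mol; this step's own correction lies inside that range. The reaction energy with zero-point energy of a further step of this class is estimated by its electronic reaction energy plus 4.8 kcal/mol, the margin being 1.0 kcal/mol (how far that range reaches from its median); both margins are on the correction between the two kinds of energy, neither on the level's own error. The coarser rule, worked on this step, gives -70.5 kcal/mol where the calculation has -70.2 kcal/mol: 0.3 kcal/mol apart, inside the coarser rule's margin of 1.1 kcal/mol. The class's rule on this step: -75.0 kcal/mol plus 4.8 kcal/mol gives -70.2 kcal/mol, which is the computed value to the tenth; the nearer estimate is the class's.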